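In `C[C:8](=[CH:6][CH-:5][N+:10](c1cccnc1)=[CH2:7])[CH3:3]>>C[C:8](/[CH:6]=[CH:5]\[N:10](c1cccnc1)[CH3:7])=[CH2:3]`, H3-C7 has to be made and H3-C3 broken: how far apart do the barriers of this step lie in two kinds of calculation, and what carries over to a next step of its class?

The step drawn here, read from left to right, is a [1,6] shift of hydrogen from a methyl group, cis to the dipole on the far carbon of the vinyl group, to the methylene end of a vinyl azomethine ylide, giving an N-methyl-1-aminodiene.

The reactant carries a formal positive charge on N10 and a formal negative charge on C5. N10 bears the methylene carbon C7 through a double bond, C5 through a single bond, and a pyridyl ring through the ring carbon meta to the ring nitrogen. C5 bears one hydrogen and is singly bonded to C6, which bears one hydrogen and is doubly bonded to C8. C8 carries two methyl groups, and C3, the one that holds H3, is the one that reacts. With the transfer of H3, C3-C8 rises to a double bond, C6-C5 rises to a double bond, C8-C6 drops to a single bond and N10-C7 drops to a single bond. In the uncharged product, C7 is a methyl group on N10, C3 is a terminal methylene on C8, and the new C6-C5 double bond holds C8 and N10 cis to each other, as drawn.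

Electronic energies in the gas phase, barriers from the reactant at its lowest located minimum; both levels on geometries from B3LYP-D3(BJ)/def2-SVP.

This step's barrier is 4.1 kcal/mol at B3LYP-D3(BJ)/def2-SVP and 5.9 kcal/mol at ωB97M-V/def2-TZVP: it moves by +1.8 kcal/mol.

Its class, 127 steps computed alike, has a median of +2.3 kcal/mol for that change, with eight of ten from +1.2 kcal/mol to +3.3 kcal/mol: this step lies inside that span.

What carries over to a next step computed alike is the barrier at B3LYP-D3(BJ)/def2-SVP plus the class's median, with an allowance of 1.1 kcal/mol, as an estimate of the barrier at ωB97M-V/def2-TZVP: for eight of ten or more of the counted steps the allowance was enough.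

Left as they are, this step's two barriers are 1.8 kcal/mol apart; counting the median in, the sum is 6.4 kcal/mol, the distance 0.5 kcal/mol: within the allowance.

This step belongs to the 127 steps counted.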